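`C=[CH:6][C:4](C)(C)[C:5](O)=[O:8]`

One bond has to be made and one has to be broken: C6-O8 forms and C4-C6 breaks. The starting acid is `C=[CH:6][C:4](C)(C)[C:5](O)=[O:8]`, and what comes out is `C=[CH:6][O:8][C:5](O)=[C:4](C)C`. In the acid, the vinyl carbon C6 is attached to the quaternary carbon C4, which also carries two methyl groups and the carboxyl carbon C5. O8 is the carbonyl oxygen on C5. In the product the vinyl group has left C4 and is attached to O8 through C6. The drawn structures show two further adjustments in the skeleton between these ends: C4-C5 rises to a double bond, and C5-O8 drops to a single bond.

Counting round the reacting atoms gives C6, C4, C5 and O8, so the vinyl carbon travels across a ring of four atoms at the transition state. For somebody who makes molecules, the open questions are simple ones. How high is the barrier for such a shift? Where on the path does the top lie? And does the vinyl carbon let go of C4 while it takes hold of O8, or does one of these events come ahead of the other?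

Two conventions are needed to follow the numbers. On the bonds, by bond order is meant the Wiberg bond order in the IAO basis. On the energies, energies are given in electronic energy at B3LYP-D3(BJ)/def2-SVP in the gas phase, unless something else is named, and a barrier is counted from the minimum at the reactant end of the path.

Now walk along the path from the acid end. The thing to watch at the opening stop is the position of C6 between its old partner and its new one, together with the energy already paid. In the calculation, 24% into the stretch of the path in which the bonds change, the electronic energy at B3LYP-D3(BJ)/def2-SVP in the gas phase stands at 56.7 kcal/mol above the minimum at the reactant end of the path; C6-O8 is 2.25 Å long (bond order 0.05), C4-C6 is 1.90 Å long (0.75).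

Next comes the top of the hill, and the question of where it lies among the bond changes. According to the computed path, the transition state comes at 60% of the stretch of the path in which the bonds change. By the same measure, judged by how far the bond changes have come, the transition state is central.

The height of that top is what decides whether anybody cares about this route. The path itself shows a barrier in electronic energy above the minimum at the reactant end of the path at B3LYP-D3(BJ)/def2-SVP in the gas phase that comes to 93.2 kcal/mol. A second energy evaluation on the same geometries yields a barrier in electronic energy above the minimum at the reactant end of the path at ωB97M-V/def2-TZVP//B3LYP-D3(BJ)/def2-SVP in the gas phase that comes to 95.4 kcal/mol.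

That leaves the question of sequence for the two bonds at C6. On this point, along the path C6-O8 lags behind C4-C6. Each bond can also be given its own milestone. For the old bond, C4-C6 reaches half of its change at 44% of the stretch of the path in which the bonds change. For the new bond, C6-O8 reaches half of its change at 66% of that stretch.

What remains is the far end of the stretch, where the vinyl group should be looked at again: how long are its two contacts now, and where does the energy stand with the bond changes all but over? At the product end, 99% into the stretch of the path in which the bonds change, the electronic energy at B3LYP-D3(BJ)/def2-SVP in the gas phase stands at 56.9 kcal/mol above the minimum at the reactant end of the path; C6-O8 is 1.43 Å long (bond order 0.93), C4-C6 is 2.54 Å long (0.02).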